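What has to happen to the bonds in `Cl[C:1]1=[C:6](c2ccco2)[C@@H:7]2CC[C@H:8]1[C:5]2=[O:4]>>[O+:4]#[C-:5].Cl[C:1]1=[CH:8]CC[CH:7]=[C:6]1c1ccco1`, and how high is the barrier for it?

Start with the two bonds that have to break, C8-C5 and C7-C5. No bond forms between atoms that were apart, and every other change is a change of bond order. C8-C1 rises to a double bond. C6-C7 rises to a double bond as well. C1-C6 drops to a single bond. C5-O4 is drawn as a double bond in the reactant and as a triple bond in `[C-]#[O+]`, which is carbon monoxide.

Now read the reactant, `[O:4]=[C:5]1[C@H:7]2CC[C@@H:8]1[C:1](Cl)=[C:6]2c1ccco1`, atom by atom. C5 is the carbonyl carbon, and it stands as a one-atom bridge between C7 and C8. Each of those two bridgehead carbons carries one hydrogen. They are linked a second time by a chain of two methylene groups, and a third time through C6 and C1, so the skeleton is a six-membered ring spanned by the carbonyl carbon. C1 carries the chlorine and C6 carries the furan ring, and the C1-C6 double bond is the one carbon-carbon double bond of the skeleton.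

Next read the other product, `Cl[C:1]1=[CH:8]CC[CH:7]=[C:6]1c1ccco1`. The same six ring atoms are there, with the bridge gone. The chlorine is still on C1 and the furan ring is still on C6, and the bonds to these two groups stand on no list of changes. The ring now holds two double bonds, joined through C1-C6, so it is a diene. The drawn carbon monoxide bears a formal plus on O4 and a formal minus on C5, while the reactant bears no formal charge.

Energies are electronic, at B3LYP-D3(BJ)/def2-SVP; the barrier is counted from the minimum at the reactant end of the path; each number in a solvent rests on single points at the gas-phase geometries and is set against the gas phase; 0.5 kcal/mol or less counts as about the same. The calculation gives a barrier of 36.6 kcal/mol in the gas phase for this step. In the conductor-like model acetonitrile raises the barrier by 1.4 kcal/mol and toluene raises it by 0.8 kcal/mol. In SMD acetonitrile raises the barrier by 2.5 kcal/mol and toluene raises it by 2.0 kcal/mol. C5 and O4 are the two atoms that leave the skeleton as one fragment. Between the conductor-like model and SMD the barrier differs most for toluene: by 1.2 kcal/mol, SMD's being the higher. Charges are IAO charges. The labelled atoms are the ring carbons C1, C6, C7 and C8 with the carbonyl pair C5 and O4: C8-C5 and C7-C5 break, C8-C1 and C6-C7 rise to double bonds, C1-C6 drops to a single bond, and C5-O4 becomes a triple bond. The labelled atoms bear 0.42 e less charge, whatever its sign, at the transition state than at the reactant end of the path. Of every 100 steps computed alike whose labelled atoms bear over 0.10 e less charge, signs aside, at the transition state, acetonitrile in the conductor-like model lowers the barrier in 31, leaves it about the same in 36 and raises it in 33: this step is one of the 33 with the higher barrier; in SMD acetonitrile raises this step's barrier.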